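`Nc1c[n:3][cH:5]o1`

Let me start with the bonds. N3-H5 forms. C5-H5 breaks. Which other reactions change the same two bonds, and what can they tell me about this one while I have nothing else in hand?

I look at the case itself. The reactant is `Nc1c[n:3][cH:5]o1`. It is a ring of five atoms with an amino group on one carbon. C5 sits between N3 and the ring oxygen, and it carries H5. The product is `Nc1c[nH:3][c-:5][o+]1`. Now the former H5 stands on N3. C5 is drawn with a negative formal charge, and the oxygen next to it with a positive one. The ring skeleton stays as drawn. So one hydrogen moves from a carbon to the nitrogen bonded to it. The reacting atoms H5, C5 and N3 form a ring of three atoms at the transition state. That is what the drawings give me.

Now the class. What do the members share?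

The class is defined by the bonds that form and break (N3-H5 forms, and C5-H5 breaks), by one reactant molecule and by the data set of Grambow, Pattanaik and Green, computed anew at B3LYP-D3(BJ)/def2-SVP; nothing else is shared by rule. The numbers of the class are counted over 52 of the reactions of this class from the data set of Grambow, Pattanaik and Green that we have computed anew, drawn by lot, each with a path of our own that joins its two ends.

I need energies now, and a convention for them comes with that: the level is ωB97M-V/def2-TZVP//B3LYP-D3(BJ)/def2-SVP in the gas phase and the energies are given in electronic energy, unless something else is named; a barrier is counted from the minimum at the reactant end of the path. How high do these barriers lie? The anchor is a median barrier of the class of 75.6 kcal/mol in electronic energy above the minimum at the reactant end of the path. Toward the bottom of the spread stands a 10th-percentile barrier of the class of 66.1 kcal/mol. I keep in mind that a median is a median. It is not the barrier of my own case.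

Next step: the estimate for my case. What does the card say when my reaction is taken out of the count? Here the class card's estimate of 75.7 kcal/mol for the barrier in electronic energy above the minimum at the reactant end of the path at ωB97M-V/def2-TZVP//B3LYP-D3(BJ)/def2-SVP in the gas phase, made without this reaction, came out 7.4 kcal/mol too high. How good is such an estimate across the sample? The test leaves me with a mean absolute error of 7.1 kcal/mol for the card's own estimate of the barrier in electronic energy (the median of the other members), each member left out in turn. As a count, for 25% of the members the left-out estimate lies within two kcal/mol of the calculated barrier.

Now this reaction's own energies. For the hydrogen shift the saddle point search yields a 68.3 kcal/mol barrier in electronic energy above the minimum at the reactant end of the path at ωB97M-V/def2-TZVP//B3LYP-D3(BJ)/def2-SVP in the gas phase. And where does the product end up? The path closes with a reaction energy of 28.1 kcal/mol in electronic energy between the minima at the two ends of the path at ωB97M-V/def2-TZVP//B3LYP-D3(BJ)/def2-SVP in the gas phase.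

The lengths remain. What do the transition states of the class look like along the two bonds? For the forming bond I note a median N3-H5 length of 1.18 Å at the transition states of the class. For the breaking bond I note a median C5-H5 length of 1.39 Å, with a 90th-percentile C5-H5 length of 1.60 Å.

What follows from that for my case? For the forming bond, the class card's estimate of 1.18 Å for N3-H5 at the transition state, made without this reaction, came out 0.07 Å too short. For the breaking bond, the class card's estimate of 1.39 Å for C5-H5 at the transition state, made without this reaction, came out 0.06 Å too long. The optimised saddle point itself has N3-H5 at 1.25 Å and C5-H5 at 1.33 Å at the transition state.

One question is left: which of the two bonds has come further there, and where on the path does the saddle point stand? I fix the yardstick: bond orders are Wiberg bond orders in the IAO basis, at B3LYP-D3(BJ)/def2-SVP. On that yardstick, at the transition state, C5-H5 and N3-H5 are about equally far along, and the transition state is central.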